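`FC(F)(F)[C:2]#[N+:4][O-:1].N#CC/[N:3]=[CH:5]/c1ccccc1`

Which bonds have to be made and which broken, and between which labelled atoms? Keep your eye on C2, N3, O1 and C5 in the reaction as drawn: `FC(F)(F)[C:2]#[N+:4][O-:1].N#CC/[N:3]=[CH:5]/c1ccccc1>>N#CC[N:3]1[C:2](C(F)(F)F)=[N:4][O:1][C@@H:5]1c1ccccc1`. The step drawn here, read from left to right, is a 1,3-dipolar cycloaddition of a nitrile oxide to an imine.

Start with the nitrile oxide, which is trifluoroacetonitrile oxide. You see a chain of three atoms, C2, N4 and O1, with a triple bond between C2 and N4, a positive formal charge on N4 and a negative formal charge on O1. C2 carries the trifluoromethyl group. Now the imine. N3 is double-bonded to C5, and C5 bears a hydrogen and a phenyl ring. N3 bears a methylene group, and that methylene group carries a cyano group.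

So which bonds form? There are two. C2-N3 joins the carbon of the nitrile oxide to the imine nitrogen, and O1-C5 joins the oxygen of the nitrile oxide to the imine carbon. Does anything break? As drawn, no two atoms bonded on the left come apart on the right. N3-C5 drops to a single bond, and C2-N4 goes from a triple bond to a double bond. The formal charges on N4 and O1 are gone on the right of the arrow. At the saddle point, the reacting atoms form a ring of five atoms.

What is new in the product? It has a five-membered ring running N3, C2, N4, O1, C5 and back to N3. C2 now bears N3, the trifluoromethyl group and a double bond to N4. C5 is now a stereocentre bearing hydrogen, phenyl, O1 and N3.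

Electronic energies in the gas phase, barriers from the separated molecules; both levels on geometries from B3LYP-D3(BJ)/def2-SVP. 12.8 kcal/mol at B3LYP/def2-SVP, 4.3 kcal/mol at B3LYP-D3(BJ)/def2-SVP: this step's barrier moves by -8.5 kcal/mol between the two. Its class, 57 steps computed alike, has a median of -7.9 kcal/mol for that change, with eight of ten from -9.2 kcal/mol to -5.7 kcal/mol: this step lies inside that span. The barrier at B3LYP/def2-SVP with the class's median added came within 2.2 kcal/mol of the barrier at B3LYP-D3(BJ)/def2-SVP in eight of ten or more of these steps: allow for as much on a next step of the class. For this step too the sum came within the allowance: 4.9 kcal/mol, 0.6 kcal/mol from its barrier at B3LYP-D3(BJ)/def2-SVP; taken as it is, the barrier at B3LYP/def2-SVP misses that at B3LYP-D3(BJ)/def2-SVP by 8.5 kcal/mol; this step is one of the 57 steps counted.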